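Here is the step, with the bonds to be made and broken among its labelled atoms: `c1coc([C:8]2=[CH:5][CH:1]=[CH:6][C@H:7]2[SiH3:3])c1>>c1coc([C:8]2=[CH:7][C@H:6]([SiH3:3])[CH:1]=[CH:5]2)c1`. The bond Si3-C7 breaks, and the new bond Si3-C6 forms. What else has to change? Read the ring of five carbons in the reactant: its double bonds are C5-C8 and C6-C1, C7 carries the silyl group and C8 carries the furan ring. C7-C8 rises to a double bond, and so does C1-C5. C6-C1 drops to a single bond, and so does C5-C8. The silyl group ends up on C6, the ring neighbour of C7, and the furan ring stays on C8. As drawn, from left to right, this step is a [1,5]-sigmatropic shift of a silyl group around a cyclopentadiene ring.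

The drawn structures tell you which bonds change, and there they stop. So what is still open? How high is the barrier of this shift at each level of theory? What reaction energy does each level give? The saddle point and the minima on both sides were optimised at B3LYP-D3(BJ)/def2-SVP, and every further level in this account is a single point on those structures. For everything that comes now, the level is B3LYP-D3(BJ)/def2-SVP in the gas phase and the energies are given in electronic energy, unless something else is named; a barrier is counted from the reactant at its lowest located minimum.

Start with the level of the optimisation, where the step has a barrier of 15.5 kcal/mol in electronic energy above the reactant at its lowest located minimum at B3LYP-D3(BJ)/def2-SVP in the gas phase. Now keep the structures and take the first single point: the calculation gives a barrier of 13.3 kcal/mol in electronic energy above the reactant at its lowest located minimum at M06-2X/6-31G(d)//B3LYP-D3(BJ)/def2-SVP in the gas phase. What does a change of basis set give? Computed that way, the step has a barrier of 12.8 kcal/mol in electronic energy above the reactant at its lowest located minimum at M06-2X/def2-TZVP//B3LYP-D3(BJ)/def2-SVP in the gas phase. And with another functional? There you find a barrier of 12.9 kcal/mol in electronic energy above the reactant at its lowest located minimum at PBE0-D3(BJ)/def2-SVP//B3LYP-D3(BJ)/def2-SVP in the gas phase. One level remains in the series, and for the same saddle point it brings a barrier of 15.3 kcal/mol in electronic energy above the reactant at its lowest located minimum at ωB97X-D/6-311+G(d,p)//B3LYP-D3(BJ)/def2-SVP in the gas phase.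

Now the reaction energies, in the same order of levels. You begin with a reaction energy in electronic energy between the separate, relaxed molecules of the two sides at B3LYP-D3(BJ)/def2-SVP in the gas phase that comes to 1.8 kcal/mol. The first single point brings a reaction energy in electronic energy between the separate, relaxed molecules of the two sides at M06-2X/6-31G(d)//B3LYP-D3(BJ)/def2-SVP in the gas phase that comes to 1.3 kcal/mol. With the change of basis set you have a reaction energy in electronic energy between the separate, relaxed molecules of the two sides at M06-2X/def2-TZVP//B3LYP-D3(BJ)/def2-SVP in the gas phase that comes to 1.2 kcal/mol. The next level brings a reaction energy in electronic energy between the separate, relaxed molecules of the two sides at PBE0-D3(BJ)/def2-SVP//B3LYP-D3(BJ)/def2-SVP in the gas phase that comes to 1.7 kcal/mol. The series closes with a reaction energy in electronic energy between the separate, relaxed molecules of the two sides at ωB97X-D/6-311+G(d,p)//B3LYP-D3(BJ)/def2-SVP in the gas phase that comes to 1.2 kcal/mol.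

How far does each barrier lie from the one at the level of the optimisation? Take the levels once again in turn. To begin with, in electronic energy in the gas phase, the change from B3LYP-D3(BJ)/def2-SVP to M06-2X/6-31G(d)//B3LYP-D3(BJ)/def2-SVP lowers the barrier, counted from the reactant at its lowest located minimum, by 2.3 kcal/mol. For the second single point, in electronic energy in the gas phase, the change from B3LYP-D3(BJ)/def2-SVP to M06-2X/def2-TZVP//B3LYP-D3(BJ)/def2-SVP lowers the barrier, counted from the reactant at its lowest located minimum, by 2.7 kcal/mol. For the third, in electronic energy in the gas phase, the change from B3LYP-D3(BJ)/def2-SVP to PBE0-D3(BJ)/def2-SVP//B3LYP-D3(BJ)/def2-SVP lowers the barrier, counted from the reactant at its lowest located minimum, by 2.6 kcal/mol. Finally, in electronic energy in the gas phase, the change from B3LYP-D3(BJ)/def2-SVP to ωB97X-D/6-311+G(d,p)//B3LYP-D3(BJ)/def2-SVP moves the barrier, counted from the reactant at its lowest located minimum, by 0.2 kcal/mol, which counts as about the same.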